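A: Take `C[C@@H:3]1[O:1][CH:4]=[C:7]1c1cccnc1>>C/[CH:3]=[C:7](\c1cccnc1)[CH:4]=[O:1]`. C3 carries a methyl group and a hydrogen, C4 carries a hydrogen, and C7 carries a pyridine ring joined through a ring carbon. O1 links C3 and C4, and C3 is bonded to C7. The ring as drawn therefore has four atoms, and its double bond stands between C4 and C7.

B: And on the right-hand side?

A: An open chain. The methyl group stays on C3, the pyridine ring stays on C7, and C4 with its hydrogen is now the end of an aldehyde group.

B: Which bonds have to change?

A: O1-C3 breaks. C7-C3 rises to a double bond, O1-C4 rises to a double bond, and C4-C7 drops to a single bond. Only one bond is cut, and no pair of atoms gains a connection it lacked.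

B: Give that a name.

A: The step drawn here, read from left to right, is a four-electron ring opening of a 2H-oxete.

B: Where was the saddle point located?

A: The saddle point and the minima on both sides were optimised at B3LYP-D3(BJ)/def2-SVP. Every other level here is a single point on those geometries.

B: Then two things are open. How high is the barrier, and how far does that number differ from one level to another? Start with the shifts.

A: Unless something else is named, an energy here is an electronic energy at B3LYP-D3(BJ)/def2-SVP in the gas phase, and a barrier is counted from the reactant at its lowest located minimum. First a change of basis set alone. Going from B3LYP-D3(BJ)/def2-SVP to B3LYP-D3(BJ)/def2-TZVP//B3LYP-D3(BJ)/def2-SVP, in electronic energy in the gas phase, lowers the barrier, counted from the reactant at its lowest located minimum, by 1.7 kcal/mol.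

B: And a change of functional, with the basis set kept?

A: Going from B3LYP-D3(BJ)/def2-SVP to PBE0-D3(BJ)/def2-SVP//B3LYP-D3(BJ)/def2-SVP, in electronic energy in the gas phase, raises the barrier, counted from the reactant at its lowest located minimum, by 3.5 kcal/mol.

B: Now that second functional with the other basis set.

A: Going from B3LYP-D3(BJ)/def2-SVP to PBE0-D3(BJ)/def2-TZVP//B3LYP-D3(BJ)/def2-SVP, in electronic energy in the gas phase, raises the barrier, counted from the reactant at its lowest located minimum, by 2.3 kcal/mol.

B: One level remains.

A: Going from B3LYP-D3(BJ)/def2-SVP to ωB97X-D/def2-SVP//B3LYP-D3(BJ)/def2-SVP, in electronic energy in the gas phase, raises the barrier, counted from the reactant at its lowest located minimum, by 4.5 kcal/mol.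

B: Those are all differences. What are the barriers themselves?

A: On the geometries optimised at B3LYP-D3(BJ)/def2-SVP, the saddle point's and those of the minima on both sides, the barrier in electronic energy above the reactant at its lowest located minimum in the gas phase comes to 23.5 kcal/mol at B3LYP-D3(BJ)/def2-SVP, 21.8 kcal/mol at B3LYP-D3(BJ)/def2-TZVP, 27.0 kcal/mol at PBE0-D3(BJ)/def2-SVP, 25.8 kcal/mol at PBE0-D3(BJ)/def2-TZVP and 28.0 kcal/mol at ωB97X-D/def2-SVP.

B: What about the two ends of the step, `C[C@@H]1OC=C1c1cccnc1` and `C/C=C(/C=O)c1cccnc1`, as separate molecules?

A: The step has a reaction energy of -24.5 kcal/mol in electronic energy between the separate, relaxed molecules of the two sides at B3LYP-D3(BJ)/def2-SVP in the gas phase.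

B: And on the other levels?

A: Next come a reaction energy of -25.9 kcal/mol in electronic energy between the separate, relaxed molecules of the two sides at B3LYP-D3(BJ)/def2-TZVP//B3LYP-D3(BJ)/def2-SVP in the gas phase and a reaction energy of -20.1 kcal/mol in electronic energy between the separate, relaxed molecules of the two sides at PBE0-D3(BJ)/def2-SVP//B3LYP-D3(BJ)/def2-SVP in the gas phase. Then comes a reaction energy of -20.7 kcal/mol in electronic energy between the separate, relaxed molecules of the two sides at PBE0-D3(BJ)/def2-TZVP//B3LYP-D3(BJ)/def2-SVP in the gas phase. The series closes with a reaction energy of -21.4 kcal/mol in electronic energy between the separate, relaxed molecules of the two sides at ωB97X-D/def2-SVP//B3LYP-D3(BJ)/def2-SVP in the gas phase.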